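Which groups sit on the reacting atoms? The reaction as drawn is `CC[SiH2:4][N:7](C)[C:1](C)=[O:9]>>CC[SiH2:4][O:9]/[C:1](C)=[N:7]/C`. Si4 carries an ethyl group and two hydrogens, and its fourth bond goes to N7. N7 is the nitrogen of a tertiary amide: beside Si4 it bears a methyl group and C1. C1 carries a methyl group of its own and is double-bonded to O9, and O9 has no other partner. Neither side of the reaction holds a ring.

The step drawn here, read from left to right, is a 1,3-shift of a silyl group from nitrogen to oxygen.

Which atoms take part? Four atoms form a chain in the reactant: Si4, N7, C1 and O9, in that order. Silicon stands at one end of this chain and O9 at the other. The two molecules contain the same atoms, so they are isomers. The ethyl group, the two methyl groups and the hydrogens on silicon keep all their bonds.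

Which bonds change? Four bonds are involved: one forms, one breaks, and two change their order. Si4-N7 breaks. Si4-O9 forms. N7 and O9 are both joined to C1, so the silyl group ends up on the other atom attached to that same carbon. N7-C1 rises to a double bond. C1-O9 drops to a single bond.

What is new in the product? In `CC[SiH2:4][O:9]/[C:1](C)=[N:7]/C`, the new bonds are the silicon-oxygen single bond and the carbon-nitrogen double bond. O9 now bears Si4 and C1, and N7 now bears only C1 and its methyl group.

Geometries from B3LYP-D3(BJ)/def2-SVP; on them electronic energies in the gas phase, barriers from the reactant at its lowest located minimum. At M06-2X/def2-TZVP this step's barrier is 14.8 kcal/mol, at ωB97M-V/def2-TZVP 13.5 kcal/mol: a move by -1.3 kcal/mol. In its class, 92 steps computed alike, the same change comes to -1.3 kcal/mol in the median and to between -1.7 kcal/mol and -0.8 kcal/mol in eight of ten: this step lies inside that span. The barrier at M06-2X/def2-TZVP with the class's median added came within 0.5 kcal/mol of the barrier at ωB97M-V/def2-TZVP in eight of ten or more of these steps: allow for as much on a next step of the class. For this step the sum is 13.5 kcal/mol and the barrier at ωB97M-V/def2-TZVP 13.5 kcal/mol: 0.0 kcal/mol apart, within the allowance; taken as it is, the barrier at M06-2X/def2-TZVP misses that at ωB97M-V/def2-TZVP by 1.3 kcal/mol; this step is one of the 92 steps counted.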